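Note to self: start at the reactant end of the path, where every bond is still as drawn in the two partners: `CC[N+:1](=[CH2:6])[O-:3].C[C:2]([N+](=O)[O-])=[CH2:9]>>CC[N:1]1[CH2:6][C@@:2](C)([N+](=O)[O-])[CH2:9][O:3]1`. As drawn, from left to right, this step is a 1,3-dipolar cycloaddition of a nitrone to an alkene.

Take the left partner, the nitrone `[CH2:6]=[N+:1]([O-:3])CC`. Its three reacting atoms run C6, N1, O3. C6 is a methylene end, double-bonded to N1. N1 carries the formal plus charge and an ethyl group. O3 is a terminal oxygen with the formal minus charge, held by a single bond to N1.

Now the right partner, the alkene `[CH2:9]=[C:2](C)[N+](=O)[O-]`. Its double bond joins C2 and C9. C9 is a second methylene end, with two hydrogens and nothing else on it. C2 bears no hydrogen: it holds a methyl group and a nitro group, so both substituents of the alkene stand on one carbon, and that carbon is a reacting atom. The nitro group sits directly on C2 and is drawn with its own pair of formal charges.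

What connects to what: two bonds form, C6-C2 and O3-C9. Read off the labels, the methylene end of the nitrone goes to the substituted alkene carbon, and the nitrone oxygen goes to the bare methylene end of the alkene. As drawn, nothing breaks. C6-N1 drops to a single bond, and C2-C9 drops to a single bond. N1-O3 is drawn as a single bond on both sides.

The product is `CC[N:1]1[CH2:6][C@@:2](C)([N+](=O)[O-])[CH2:9][O:3]1`. Walk its ring: N1, C6, C2, C9, O3 and back to N1, five members, with nitrogen and oxygen adjacent. The ethyl group stays on N1. C6 lies between N1 and C2, and C9 lies between C2 and O3. C2 is now a ring carbon with four different neighbours, the methyl group, the nitro group, C6 and C9, and it is drawn with one definite configuration. The formal charges on N1 and O3 are gone, and the nitro group keeps its pair.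

At the saddle point the reacting atoms form a ring of five atoms, and the shape is endo.

Energies are electronic, at B3LYP-D3(BJ)/def2-SVP in the gas phase, counted from the complex of the two partners; how far a bond has come means the share made of its change in Wiberg bond order between the path's two ends. The barrier comes to 10.6 kcal/mol, the reaction energy to -20.1 kcal/mol. At the saddle point C6-C2 measures 2.24 Å (bond order 0.33) and O3-C9 measures 1.91 Å (bond order 0.48). On the mean the two forming bonds have come 41% of their way at the saddle point; the 415 steps of its class computed alike show a median of 39%, eight of ten between 30% and 42%: this step lies at the upper edge of that span, within a point of its end. These steps split at their median reaction energy, -20.9 kcal/mol: the more downhill half has its saddle points at a median of 37%, the other half at 41%: in this class the bonds have come less far at the saddle points of the more downhill steps; this step is of the less downhill half. Its class beside two others computed alike, in the order of their median reaction energies; each gives that median and the median of how far the bonds have come at the saddle points: 233 steps of the kind a 1,3-dipolar cycloaddition of a diazo compound to an alkyne: -44.0 kcal/mol, 27%; this step's own class, 415 steps: -20.9 kcal/mol, 39%; 382 steps of the kind an azide-tetrazole ring closure: +0.9 kcal/mol, 36%. Eight of ten or more of the steps of this step's class keep within 9 points of its median; allow for as much on a next step of the class; less far the more downhill that next step is. At the more reliable ωB97M-V/def2-TZVP the median reaction energy for the azide-tetrazole ring closure would be about -5 kcal/mol in place of +0.9 kcal/mol, so over half of the steps counted for it are downhill, not uphill.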